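The bonds to be made and broken are read from `Fc1ccc([C:3]2=[CH:1][C@H:8]3O[C@@H:5]2[CH:6]=[CH:2]3)cc1>>Fc1ccc(-[c:3]2[cH:1][cH:8]o[cH:5]2)cc1.[CH:2]#[CH:6]`: C8-C2 and C5-C6 break, and no bond is made between atoms that start unbonded. The step drawn here, read from left to right, is a retro-Diels-Alder loss of an alkyne from a 7-oxanorbornadiene to a furan. On the left stands one molecule, `Fc1ccc([C:3]2=[CH:1][C@@H:8]3[CH:2]=[CH:6][C@H:5]2O3)cc1`, a bicyclic ether with C8 and C5 as its bridgehead carbons, each bearing one hydrogen. Two carbon bridges span them: C1-C3, drawn as a double bond, and C6-C2, also drawn as a double bond. The para-fluorophenyl group sits on C3 and a hydrogen on C1, whereas C6 and C2 bear one hydrogen each. Of the two bonds that break, C5-C6 starts at the bridgehead beside the substituted C3, and C8-C2 at the bridgehead beside the unsubstituted C1. On the right stand two molecules: `Fc1ccc(-[c:3]2[cH:1][cH:8]o[cH:5]2)cc1`, the furan, with the para-fluorophenyl group on C3, and `[CH:2]#[CH:6]`, acetylene, made up of C6 and C2 with their hydrogens. Within the furan, C8-C1 rises to a double bond and C3-C5 rises to a double bond, while C1-C3 drops to a single bond. In the acetylene, C6-C2 rises to a triple bond. In this class one molecule becomes two; both reaction energies are taken between the separate, relaxed molecules of the two sides, the reactant side's energy being taken off the product side's; energies, geometries and harmonic frequencies alike come from B3LYP-D3(BJ)/def2-SVP, gas phase; 298.15 K, every species an ideal gas at 1 atm. A correction of -15.1 kcal/mol leads from this step's reaction energy of 15.4 kcal/mol in electronic energy to 0.3 kcal/mol in free energy. The entropy term alone comes to -12.5 kcal/mol: two molecules move and turn freely where one did, and what was vibration is now free motion; the remaining -2.6 kcal/mol of the correction comes from zero-point energy and thermal enthalpy. Over all 8,144 computed steps in which one molecule becomes two, whatever their class, none larger than 24 non-hydrogen atoms, around a median of -15.1 kcal/mol, four in five of the corrections lie from -17.1 kcal/mol to -13.3 kcal/mol; a step of an unknown class can go by this: take 15.1 kcal/mol off its electronic reaction energy, give or take 2.0 kcal/mol. That margin comes from the steps counted, most of which lose a small molecule, and does not hold for every class: many steps that split a molecule take off about 18 kcal/mol. -15.6 kcal/mol is the median correction of 242 counted steps of this one class; four in five of them lie from -17.3 kcal/mol to -14.8 kcal/mol; this step's own correction lies inside that range. On a further step of the class the estimate of the reaction energy in free energy is its electronic reaction energy less 15.6 kcal/mol, give or take 1.7 kcal/mol (how far that range reaches from its median); such a margin covers the correction alone and says nothing of how accurate either reaction energy is. For this step the coarser estimate, 0.3 kcal/mol, meets the computed value to the tenth. The class's rule, worked likewise: 15.4 kcal/mol less 15.6 kcal/mol gives -0.2 kcal/mol, 0.5 kcal/mol from the computed 0.3 kcal/mol, inside the class's margin of 1.7 kcal/mol; here the coarser rule comes nearer.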